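`C[C:7](=O)[CH:6](C)C.[NH3:3]`

Take the bonds to be made and broken at C6, C7, N3 and H3, and read them off the reaction as drawn: `C[C:7](=O)[CH:6](C)C.[NH3:3]>>C[C:7](=O)[NH2:3].C[CH2:6]C`. What changes in this step is this: a carbon-hydrogen bond forms, a carbon-nitrogen bond forms, a carbon-carbon bond breaks and a hydrogen-nitrogen bond breaks; the class of this step holds steps that start from two molecules, taken from a public data set and computed anew, that share one pattern of such changes with it. The class takes in which changing bonds share an atom and leaves out all else in a structure; in size the members go up to 10 non-hydrogen atoms.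

What are you looking at on the left? The ketone `C[C:7](=O)[CH:6](C)C` has its carbonyl carbon at C7, and C7 bears the oxygen, a methyl group and C6. C6 carries one hydrogen and two methyl groups, which gives it three carbon neighbours. The partner is ammonia, `[NH3:3]`: its nitrogen is N3, and one of its three hydrogens is named H3. All of these molecules are drawn neutral.

What has to happen at C7? C6-C7 breaks, and C7-N3 forms in its place. And at N3? H3-N3 breaks, and H3 passes to C6, where C6-H3 forms. At the saddle point C6, C7, N3 and H3 form a ring of four atoms.

What comes out? One product is the amide `C[C:7]([NH2:3])=O`, with C7-N3 as its new bond: C7 now bears nitrogen, and N3 now bears C7 and two hydrogens. The other is propane, `C[CH2:6]C`, with C6-H3 as its new bond: C6 now bears two hydrogens and two methyl groups.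

Gas phase, electronic energies, barriers from the separated molecules; the geometries come from B3LYP-D3(BJ)/def2-SVP. At B3LYP-D3(BJ)/def2-SVP this step's barrier is 62.0 kcal/mol, at ωB97M-V/def2-TZVP 70.7 kcal/mol: a move by +8.7 kcal/mol. Of its class 90 steps are computed alike: for them that move has a median of +7.3 kcal/mol, and eight of ten lie between +3.6 kcal/mol and +8.7 kcal/mol: this step lies at the upper edge of that span. What to allow for on a next step of this class computed alike: 3.7 kcal/mol around the barrier at B3LYP-D3(BJ)/def2-SVP with the class's median added, as in eight of ten or more of these steps. This step's own barriers, 62.0 kcal/mol at B3LYP-D3(BJ)/def2-SVP and 70.7 kcal/mol at ωB97M-V/def2-TZVP, differ by 8.7 kcal/mol; the class's median added gives a sum of 69.3 kcal/mol, 1.4 kcal/mol away: within the allowance. The 90 steps counted include this step.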